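I start with the drawing: `O=c1o[cH:1][cH:8][cH:4][cH:9]1.C[C:3](C)=[CH:7]C=O>>C[C:3]1(C)[C@H:9]2C(=O)O[C@H:1]([CH:8]=[CH:4]2)[C@@H:7]1C=O`. C1 is bonded to the ring oxygen. C9 is bonded to the ring carbonyl carbon. Between them stand C8 and C4, and the ring closes through that oxygen and that carbonyl carbon. The other molecule is an open chain. C3 carries two methyl groups, and C7 carries the aldehyde group. In the product C9-C3 is a new bond and C1-C7 is a new bond. C3-C7 drops to a single bond, and C4-C8 is drawn as a double bond. As drawn, from left to right, this step is a Diels-Alder reaction of a 2-pyrone with an alkene.

Now I ask what stands open. How high is the barrier of this step? From where do I count it? What becomes of the number when I change the method on the same geometries? What does a continuum medium do to it?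

I fix the convention now: what follows is electronic energy at ωB97M-V/def2-TZVP on geometries from B3LYP-D3(BJ)/def2-SVP in the gas phase wherever nothing else is named, with each barrier counted from the separated molecules. The computed saddle point has the aldehyde carbonyl s-cis to the reacting C3-C7 double bond, and it carries a 20.0 kcal/mol barrier above the separated molecules, in electronic energy at ωB97M-V/def2-TZVP//B3LYP-D3(BJ)/def2-SVP in the gas phase.

The other starting point is the complex that the two molecules form, and there I find a 28.1 kcal/mol barrier above the complex of the two partners, in electronic energy at ωB97M-V/def2-TZVP//B3LYP-D3(BJ)/def2-SVP in the gas phase.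

I go to the geometry's own level to compare the two starting points. There, counted from the complex of the two partners the barrier in electronic energy at B3LYP-D3(BJ)/def2-SVP in the gas phase is 10.4 kcal/mol higher than counted from the separated molecules. One caution: in a basis of this size each partner borrows the other's basis functions once the two are close, which lowers the complex and the transition state by a few kcal/mol against the separated molecules (basis-set superposition).

I vary the method and leave the structures alone. In the calculation, one set of structures, the saddle point and the minima on both sides as optimised at B3LYP-D3(BJ)/def2-SVP, gives a barrier in electronic energy above the separated molecules in the gas phase of 16.5 kcal/mol at B3LYP-D3(BJ)/def2-SVP, 20.7 kcal/mol at B3LYP-D3(BJ)/def2-TZVP, 19.5 kcal/mol at M06-2X/def2-TZVP, 13.7 kcal/mol at PBE0-D3(BJ)/def2-SVP and 20.0 kcal/mol at ωB97M-V/def2-TZVP. I take each change in turn against the geometry's own level. In electronic energy in the gas phase, the change from B3LYP-D3(BJ)/def2-SVP to B3LYP-D3(BJ)/def2-TZVP//B3LYP-D3(BJ)/def2-SVP raises the barrier, counted from the separated molecules, by 4.2 kcal/mol. Next, in electronic energy in the gas phase, the change from B3LYP-D3(BJ)/def2-SVP to M06-2X/def2-TZVP//B3LYP-D3(BJ)/def2-SVP raises the barrier, counted from the separated molecules, by 3.0 kcal/mol. Then, in electronic energy in the gas phase, the change from B3LYP-D3(BJ)/def2-SVP to PBE0-D3(BJ)/def2-SVP//B3LYP-D3(BJ)/def2-SVP lowers the barrier, counted from the separated molecules, by 2.8 kcal/mol.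

The medium comes last. I try two continuum models for each of two solvents. For the first solvent, going from the gas phase to a conductor-like polarizable continuum model of acetonitrile at B3LYP-D3(BJ)/def2-SVP, in electronic energy, raises the barrier, counted from the separated molecules, by 1.1 kcal/mol, and going from the gas phase to the SMD (solvation model based on density) continuum model of acetonitrile at B3LYP-D3(BJ)/def2-SVP, in electronic energy, moves the barrier, counted from the separated molecules, by 0.8 kcal/mol, which counts as about the same. For the second solvent, going from the gas phase to a conductor-like polarizable continuum model of toluene at B3LYP-D3(BJ)/def2-SVP, in electronic energy, moves the barrier, counted from the separated molecules, by 0.5 kcal/mol, which counts as about the same, and going from the gas phase to the SMD (solvation model based on density) continuum model of toluene at B3LYP-D3(BJ)/def2-SVP, in electronic energy, raises the barrier, counted from the separated molecules, by 1.1 kcal/mol.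

Now I turn to where the step leads. I note a reaction energy between the minima at the two ends of the path, in electronic energy at B3LYP-D3(BJ)/def2-SVP in the gas phase that comes to -7.8 kcal/mol. I finish on a reaction energy between the minima at the two ends of the path, in electronic energy at ωB97M-V/def2-TZVP//B3LYP-D3(BJ)/def2-SVP in the gas phase that comes to -17.8 kcal/mol.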